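`C[C@@H:6](C1OCCO1)[C:4](=O)[CH:7]=[N+:2]=[N-:1]>>C[C@@H:6](C1OCCO1)[CH:7]=[C:4]=O.[N:2]#[N:1]`

`C[C@@H:6](c1ncco1)[C:4](=O)[CH:7]=[N+:2]=[N-:1]>>C[C@@H:6](c1ncco1)[CH:7]=[C:4]=O.[N:2]#[N:1]`

Each of the two reactions drawn here, read from left to right, is a Wolff rearrangement.

The same diazoketone core runs through the 1,3-dioxolan-2-yl member and the oxazol-2-yl member. C4 is a carbonyl carbon bonded to C6 on one side and to C7 on the other. C7 carries one hydrogen and the diazo unit, N2 and N1. C6 is a stereocentre holding a methyl group, a hydrogen and a ring group. In both reactions two bonds break, C6-C4 and C7-N2, and one forms, C6-C7. C6 changes partner from C4 to C7, keeping its three other substituents. C4-C7 rises to a double bond, and N1-N2 to a triple bond. The products are a ketene, in which C4 keeps its oxygen, and dinitrogen, made up of N2 and N1.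

The one thing changed is the ring group on C6, an atom with a bond forming and a bond breaking. In the 1,3-dioxolan-2-yl member, it is a saturated five-membered ring: the carbon attached to C6 carries two ring oxygens, and two methylene carbons complete the ring. In the oxazol-2-yl member, it is a five-membered oxazole ring: the carbon attached to C6 stands between a ring nitrogen and a ring oxygen, and two further carbons complete the ring.

The zero of both barriers is the reactant at its lowest located minimum; all barriers here come from one level, B3LYP-D3(BJ)/def2-SVP, in the gas phase; a gap is called only where it is larger than 1.0 kcal/mol; the geometries come from B3LYP-D3(BJ)/def2-SVP for both kinds of energy, the harmonic frequencies from the same level; 298.15 K and 1 atm, ideal gas, are the conditions of the free energies.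

In electronic energy the calculation gives 43.2 kcal/mol for the 1,3-dioxolan-2-yl member and 44.5 kcal/mol for the oxazol-2-yl member; between the two lies a gap of 1.3 kcal/mol, the 1,3-dioxolan-2-yl member being the lower.

The 1,3-dioxolan-2-yl member comes to a barrier of 36.9 kcal/mol in free energy, the oxazol-2-yl member to one of 39.6 kcal/mol, a gap of 2.7 kcal/mol with the 1,3-dioxolan-2-yl member as the lower.

From electronic energy to free energy the 1,3-dioxolan-2-yl member's barrier moves by -6.3 kcal/mol and the oxazol-2-yl member's by -4.9 kcal/mol; the oxazol-2-yl member's barrier less the 1,3-dioxolan-2-yl member's makes a gap of +1.3 kcal/mol before the change and of +2.7 kcal/mol after, a move of 1.4 kcal/mol.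

With 65 pairs of 69 reactions of this class counted, a barrier's move has a median size of 5.0 kcal/mol, a gap's move one of 1.0 kcal/mol, and eight of ten gaps move by no more than 1.9 kcal/mol; taken over the 24 pairs whose gap is called in electronic energy: the same order in free energy in 16, the other order in 1, too close to call in 7; this pair is among those counted.

When a further pair of the class is taken up, what the gap is in electronic energy serves as the estimate in free energy, and eight of ten stay within 1.9 kcal/mol of that; the barriers themselves move at least twice as far: 5.0 kcal/mol in the median against 1.0 kcal/mol; none of these numbers says how accurate the harmonic treatment is.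

With 1.4 kcal/mol, the move of this pair's gap lies within the allowance of 1.9 kcal/mol; the pair's order holds: the 1,3-dioxolan-2-yl member has the lower barrier in electronic energy and in free energy.

How often such an estimate holds was counted on some computed cases of the class; for further cases it may hold less often.

Outside that comparison, on the same geometries, the more reliable ωB97M-V/def2-TZVP gives electronic barriers of 31.6 kcal/mol for the 1,3-dioxolan-2-yl member and 35.3 kcal/mol for the oxazol-2-yl member.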